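The drawing tells what sits on and next to the reacting atoms: `C[C:6]1=[C:8](C(F)F)[CH2:11][CH:9]=[CH:1][CH2:5]1>>C[c:6]1[c:8](C(F)F)[cH:11][cH:9][cH:1][cH:5]1.[H][H]`. The step drawn here, read from left to right, is a loss of dihydrogen from a cyclohexa-1,4-diene to an arene. The reactant is a six-membered carbon ring. C11 and C5 stand across the ring from each other, and each carries two hydrogens: H11 and one unnamed hydrogen on C11, H5 and one unnamed hydrogen on C5. The ring neighbours of C11 are C8, which carries the difluoromethyl group, and C9, which carries one hydrogen. The ring neighbours of C5 are C6, which carries a methyl group, and C1, which carries one hydrogen. Two molecules stand on the product side: the arene `C[c:6]1[cH:5][cH:1][cH:9][cH:11][c:8]1C(F)F`, with its methyl and difluoromethyl groups on the neighbouring ring carbons C6 and C8, and dihydrogen, `[H][H]`. The new bond is H11-H5, and it joins a hydrogen from C11 to a hydrogen from C5. The bonds that are gone are H11-C11 and C5-H5, and C11 and C5 each end with one hydrogen. In the diene, C8-C6 and C1-C9 are drawn double, while C11-C8, C11-C9, C6-C5 and C5-C1 are drawn single; in the arene, each of these is drawn as a bond of the benzene ring. The energies are electronic, in the gas phase; a reaction energy is the difference between the separate, relaxed molecules of the two sides; the two levels differ in how the energy is computed, not in the structures: the geometries are those of B3LYP-D3(BJ)/def2-SVP. From B3LYP-D3(BJ)/def2-SVP to ωB97M-V/def2-TZVP this step's reaction energy goes from -0.9 kcal/mol to 2.2 kcal/mol, a shift of +3.1 kcal/mol; so the reaction energy changes sign with the level. Among the 117 steps counted for this class, the same change of level shifts the reaction energy by +2.7 kcal/mol in the median, by +2.3 kcal/mol to +3.5 kcal/mol in eight of ten; among those counted, this step lies inside that span. On a further step of the class, the class's rule gives that step's reaction energy at ωB97M-V/def2-TZVP as the one at B3LYP-D3(BJ)/def2-SVP plus 2.7 kcal/mol, with a margin of 0.8 kcal/mol (how far that span reaches from its median); the margin is on the shift between the two levels alone, not on how accurate either level is. This step by the rule: -0.9 kcal/mol plus 2.7 kcal/mol comes to 1.8 kcal/mol, against 2.2 kcal/mol at ωB97M-V/def2-TZVP; the difference, 0.4 kcal/mol, is inside the margin.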